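`C/[CH:5]=[C:6](N)/[CH:8]=[C:7](/C)N`

Which bonds have to be made, and which double bonds have to become single bonds, among C5, C6, C7 and C8 in `C/[CH:5]=[C:6](N)/[CH:8]=[C:7](/C)N>>C[CH:5]1[CH:8]2[C:6]1(N)[C:7]2(C)N`? In this step two carbon-carbon bonds form and two carbon-carbon double bonds become single bonds; the steps of its class, steps that start from one molecule, taken from a public data set and computed anew, all share this pattern of bonds between the same elements. The sorting looks at the changing bonds and at which of them share an atom, at nothing beyond in the molecule; the members hold up to 9 non-hydrogen atoms.

What is the reactant? It is one open-chain molecule. Its four reacting carbons run along the chain as C5, C6, C8, C7, with a double bond between C5 and C6, a single bond between C6 and C8, and a double bond between C8 and C7.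

What sits at these carbons? C5 carries a methyl group and one hydrogen. C6 carries an amino group. C8 carries one hydrogen. C7 carries a methyl group and an amino group.

Which atoms are joined? The new bond C6-C7 forms between the two chain neighbours of C8. The new bond C8-C5 forms between the two chain neighbours of C6. C6-C5 drops to a single bond, and C7-C8 drops to a single bond.

What is new in the product? Two three-membered rings are new, one of C5, C6 and C8, the other of C6, C7 and C8, and C6 and C8 belong to both. C6 and C8 now each bear three ring carbons, and C5 and C7 each bear two.

Gas phase, electronic energies, barriers from the minimum at the reactant end of the path; the geometries come from B3LYP-D3(BJ)/def2-SVP.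

At B3LYP/def2-SVP this step's barrier is 80.8 kcal/mol, at B3LYP-D3(BJ)/def2-SVP 80.0 kcal/mol: a move by -0.8 kcal/mol. Among the 53 steps of its class computed alike the median move is -0.3 kcal/mol; between -1.6 kcal/mol and +0.1 kcal/mol lie eight of ten: this step lies inside that span. The class's median move is small, -0.3 kcal/mol, so it is the allowance that counts; take the barrier at B3LYP/def2-SVP of a next step computed alike and add the median of its class; the barrier at B3LYP-D3(BJ)/def2-SVP should lie within 1.3 kcal/mol of that: eight of ten or more of the counted steps lay inside. If nothing is added, this step's barrier at B3LYP/def2-SVP is 0.8 kcal/mol off the one at B3LYP-D3(BJ)/def2-SVP; the sum with the median, 80.5 kcal/mol, is 0.5 kcal/mol off, within the allowance. This step belongs to the 53 steps counted.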